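`O=[N+]([O-])c1ccc([N:8]=[N+:1]=[N-:5])cc1.C1[CH:4]=[CH:6]1`

The bonds to be made are N8-C4 and N5-C6: two new bonds form, and each joins a nitrogen of the azide to a carbon of the cyclopropene. No bond breaks in this step. N8-N1 drops to a single bond, and C4-C6 drops to a single bond. At the transition state the reacting atoms form a ring of five atoms.

The azide is `O=[N+]([O-])c1ccc([N:8]=[N+:1]=[N-:5])cc1`, a benzene ring that carries two groups para to each other: the azide chain and a nitro group. In the chain, N8 is bonded to the ring carbon, N1 is the central nitrogen with a formal positive charge, and N5 is the terminal nitrogen with a formal negative charge. The aryl group therefore sits directly on N8, whereas N5 carries no substituent. The nitro group stands on the ring carbon opposite the one that bears N8 and has no bond to any reacting atom.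

The other molecule is `C1[CH:4]=[CH:6]1`, a three-membered ring of C4, C6 and one methylene carbon. C4 and C6 each bear one hydrogen and no other substituent, and the methylene carbon is bonded to both of them.

The product is `O=[N+]([O-])c1ccc([N:8]2[N:1]=[N:5][C@H:6]3C[C@@H:4]23)cc1`, a bicycle in which a five-membered ring of three nitrogens and two carbons shares two carbon atoms with a three-membered ring. N8 holds the aryl group, with the nitro group still para on the benzene ring. N1 lies between N8 and N5 and is drawn with a double bond to N5. C4 and C6 keep their hydrogens, and the methylene carbon remains the third atom of the three-membered ring. The formal charges on N1 and N5 are absent from the drawn product, and the nitro group keeps its own.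

A card of this reaction's class is counted over 52 reactions that we have computed ourselves, each with a path that joins its two ends; each is, as drawn, a 1,3-dipolar cycloaddition of an azide to an alkene; all of them pair an azide with a cyclopropene. A barrier counts from the separated molecules; all energies are electronic, at ωB97M-V/def2-TZVP//B3LYP-D3(BJ)/def2-SVP in the gas phase. The card's barriers have a median of 14.8 kcal/mol; eight of ten lie between 13.7 kcal/mol and 15.8 kcal/mol. With each member left out in turn, the median of the others misses its barrier by 0.9 kcal/mol on the mean and comes within two kcal/mol for 90% of them. Made without this reaction, the estimate is 14.8 kcal/mol. The calculation gives a barrier of 13.7 kcal/mol. Against the card's middle eight tenths this barrier lies at the span's lower edge. The estimate came out 1.1 kcal/mol too high, a miss about as large as the card's mean error of 0.9 kcal/mol. At the saddle point, N8-C4 measures 2.21 Å to 2.31 Å in eight of ten of the card's reactions, 2.25 Å by the card's estimate and 2.28 Å in the calculation; N5-C6 measures 2.19 Å to 2.26 Å in eight of ten of the card's reactions, 2.23 Å by the card's estimate and 2.21 Å in the calculation. By how far its bonds have changed, this is an early transition state.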